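Structures first. I write the reaction out: `C[C:9]#[N+:1][CH2-:5].C[C:8]#[C:3]c1ccccc1F>>C[C:9]1=[N:1][CH2:5][C:3](c2ccccc2F)=[C:8]1C`. I read the left partner atom by atom. C9 carries a methyl group and is triply bonded to N1. N1 carries a formal plus charge. N1 is also bonded to C5. C5 is a methylene end with a formal minus charge. That gives a chain of three atoms, C9, N1 and C5, with a methyl group at one terminus and two hydrogens at the other.

Now the right partner. C8 carries a methyl group. C3 carries a fluorophenyl group, with the fluorine on the ring carbon next to the point of attachment. C8 and C3 are joined by a triple bond. Neither of these two carbons bears a hydrogen.

Now the right side of the drawing. C9 is bonded to C8, so C9-C8 is a new bond. C5 is bonded to C3, so C5-C3 is a new bond. That makes two bonds that form. The product holds a ring of five atoms. In it C8-C3 is drawn double, and so is C9-N1. C3 keeps its fluorophenyl group, and C8 and C9 keep their methyl groups.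

As drawn, from left to right, this step is a 1,3-dipolar cycloaddition of a nitrile ylide to an alkyne.

My terms need fixing now: barriers are counted from the complex of the two partners; unless something else is named they are given in electronic energy, in the gas phase, at B3LYP-D3(BJ)/def2-SVP. One more term: by bond order is meant the Wiberg bond order in the IAO basis, by charge the IAO charge.

I look at the gap between C9 and C8 and the gap between C5 and C3. 24% into the stretch of the path in which the bonds change, the electronic energy at B3LYP-D3(BJ)/def2-SVP in the gas phase stands at 10.8 kcal/mol above the complex of the two partners; C9-C8 is 2.40 Å long (bond order 0.19), C5-C3 is 2.66 Å long (0.13).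

Where does the transition state lie? The transition state comes at 29% of the stretch of the path in which the bonds change.

How high is the climb to it? The calculation gives a barrier in electronic energy above the complex of the two partners at B3LYP-D3(BJ)/def2-SVP in the gas phase that comes to 11.0 kcal/mol. Beside it stands a barrier in electronic energy above the complex of the two partners at ωB97M-V/def2-TZVP//B3LYP-D3(BJ)/def2-SVP in the gas phase that comes to 12.5 kcal/mol.

How far have the bond changes come at that saddle point? Judged by how far the bond changes have come at the transition state, 19% on average (under 40% early, over 60% late), the transition state is early; the per cent of the stretch says where it lies on the way, which is another measure.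

I note the shape of the profile. The path runs in one stage.

I return to C9-C8 and C5-C3. 98% into the stretch of the path in which the bonds change, the electronic energy at B3LYP-D3(BJ)/def2-SVP in the gas phase stands at 62.2 kcal/mol below the complex of the two partners; C9-C8 is 1.60 Å long (bond order 1.01), C5-C3 is 1.62 Å long (0.95).

The point at 98% of that stretch is not the path's end: its energy stands 23.6 kcal/mol above the minimum at the product end of the path. The computed step has a reaction energy in electronic energy between the minima at the two ends of the path at B3LYP-D3(BJ)/def2-SVP in the gas phase that comes to -85.8 kcal/mol.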